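The bonds to be made in `C[CH:1]=[N+:7]=[N-:8].CN(C)[C:2]#[C:9]C>>CN(C)[C:2]1=[C:9](C)[C@@H:1](C)[N:7]=[N:8]1` are C1-C9 and N8-C2, and the drawing shows no bond that breaks outright. C1 is the diazo carbon, carrying a methyl group and a hydrogen, and N8 is the terminal nitrogen of the same molecule, joined to the central N7. In the alkyne, C2 bears the dimethylamino group and C9 bears a methyl group. The new bonds join C1 to the methyl-bearing alkyne carbon and N8 to the amino-bearing one. C1-N7 drops to a single bond, and C9-C2 goes from a triple to a double bond. In the product, C1, N7, N8, C2 and C9 are linked in one ring, and C1 keeps its hydrogen and its methyl group.

The step drawn here, read from left to right, is a 1,3-dipolar cycloaddition of a diazo compound to an alkyne.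

The saddle point between these ends, where the reacting atoms form a ring of five atoms, and the minima on both sides were optimised at B3LYP-D3(BJ)/def2-SVP in gas phase. Every other level named below is a single point on those structures. Unless something else is named, an energy here is an electronic energy at B3LYP-D3(BJ)/def2-SVP in the gas phase and a barrier is counted from the complex of the two partners. How far does the barrier of this one saddle point differ from one level to another? In which direction does each level shift it? And what of the reaction energy?

Two of the other levels share a basis set, and they come first. From B3LYP-D3(BJ)/def2-SVP to B3LYP/6-31G(d)//B3LYP-D3(BJ)/def2-SVP the barrier, counted from the complex of the two partners, moves by 0.1 kcal/mol: the two values count as about the same; both barriers are in electronic energy in the gas phase. The second of that pair carries another functional on the same basis set. From B3LYP-D3(BJ)/def2-SVP to M06-2X/6-31G(d)//B3LYP-D3(BJ)/def2-SVP the barrier, counted from the complex of the two partners, rises by 1.9 kcal/mol; both barriers are in electronic energy in the gas phase. The third level keeps the basis set of the geometry's own level and changes the functional. From B3LYP-D3(BJ)/def2-SVP to PBE0-D3(BJ)/def2-SVP//B3LYP-D3(BJ)/def2-SVP the barrier, counted from the complex of the two partners, moves by 0.3 kcal/mol: the two values count as about the same; both barriers are in electronic energy in the gas phase. The fourth level differs from the geometry's own in functional and basis set alike. From B3LYP-D3(BJ)/def2-SVP to ωB97X-D/6-311+G(d,p)//B3LYP-D3(BJ)/def2-SVP the barrier, counted from the complex of the two partners, rises by 2.3 kcal/mol; both barriers are in electronic energy in the gas phase.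

Now the barriers themselves, in the same order of levels, with the geometry's own level at the head. One set of structures, the saddle point and the minima on both sides as optimised at B3LYP-D3(BJ)/def2-SVP, gives a barrier in electronic energy above the complex of the two partners in the gas phase of 21.0 kcal/mol at B3LYP-D3(BJ)/def2-SVP, 21.1 kcal/mol at B3LYP/6-31G(d), 22.9 kcal/mol at M06-2X/6-31G(d), 20.7 kcal/mol at PBE0-D3(BJ)/def2-SVP and 23.3 kcal/mol at ωB97X-D/6-311+G(d,p).

The last question concerns the other end of the path, and the levels come in the same order again. For the geometry's own level, the step comes out with a reaction energy of -52.8 kcal/mol at B3LYP-D3(BJ)/def2-SVP in the gas phase, in electronic energy, between the minima at the two ends of the path. The first single point gives a reaction energy of -53.9 kcal/mol at B3LYP/6-31G(d)//B3LYP-D3(BJ)/def2-SVP in the gas phase, in electronic energy, between the minima at the two ends of the path. Its partner on the shared basis set gives a reaction energy of -58.6 kcal/mol at M06-2X/6-31G(d)//B3LYP-D3(BJ)/def2-SVP in the gas phase, in electronic energy, between the minima at the two ends of the path. The third level has a reaction energy of -61.6 kcal/mol at PBE0-D3(BJ)/def2-SVP//B3LYP-D3(BJ)/def2-SVP in the gas phase, in electronic energy, between the minima at the two ends of the path. The fourth closes the series with a reaction energy of -57.2 kcal/mol at ωB97X-D/6-311+G(d,p)//B3LYP-D3(BJ)/def2-SVP in the gas phase, in electronic energy, between the minima at the two ends of the path.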